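We start at the reactant end of the path, with two separate molecules in front of you and every bond as drawn. Here is the whole reaction: `CC/[N+:9]([O-:8])=[CH:7]/c1ccccc1.OC[C:6]#[CH:5]>>CC[N:9]1[O:8][CH:5]=[C:6](CO)[C@@H:7]1c1ccccc1`. Take the left-hand molecule, `CC/[N+:9]([O-:8])=[CH:7]/c1ccccc1`. N9 carries an ethyl group and a formal positive charge, O8 is bonded to N9 and carries a formal negative charge, and C7 is joined to N9 by a double bond and bears a phenyl ring and one hydrogen. Now the second molecule, `OC[C:6]#[CH:5]`. You see a triple bond between C5 and C6; C5 is the terminal carbon with its hydrogen, and C6 bears a hydroxymethyl group. The step drawn here, read from left to right, is a 1,3-dipolar cycloaddition of a nitrone to an alkyne.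

Now read the right-hand side, `CC[N:9]1[O:8][CH:5]=[C:6](CO)[C@@H:7]1c1ccccc1`. C7 is bonded to C6 and O8 is bonded to C5, so two bonds form, C7-C6 and O8-C5. Follow the atoms round: N9, O8, C5, C6, C7 and back to N9. That is a ring of five atoms, with the ethyl group still on N9, the hydroxymethyl group on C6 and the phenyl ring on C7. C7-N9 drops to a single bond, and C6-C5, triple on the left, is drawn double on the right. The formal charges on N9 and O8 are gone from the drawing.

You need two conventions for the numbers. What follows is electronic energy at B3LYP-D3(BJ)/def2-SVP in the gas phase, with each barrier counted from the complex of the two partners, wherever nothing else is named. Charges are IAO charges and bond orders are Wiberg bond orders in the IAO basis.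

Fix your eye on the atom pairs C7-C6 and O8-C5. 1% into the stretch of the path in which the bonds change, the electronic energy at B3LYP-D3(BJ)/def2-SVP in the gas phase stands at 7.9 kcal/mol above the complex of the two partners; C7-C6 is 2.71 Å long (bond order 0.05), O8-C5 is 2.45 Å long (0.07). The path has a single stage.

Where does the transition state lie? The transition state is reached at 44% of the stretch of the path in which the bonds change. How high does it stand? The climb comes out as a barrier that comes to 18.8 kcal/mol above the complex of the two partners, in electronic energy at B3LYP-D3(BJ)/def2-SVP in the gas phase. Beside it stands a barrier that comes to 21.6 kcal/mol above the complex of the two partners, in electronic energy at ωB97M-V/def2-TZVP//B3LYP-D3(BJ)/def2-SVP in the gas phase.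

How far have the two forming bonds come at that saddle point? The two forming bonds have made 34% of their change in bond order at the transition state, on average: by that measure (under 40% early, over 60% late) it is early; where it lies on the way, in per cent of the stretch, is another measure. And which of them has come further there? At the transition state, O8-C5 and C7-C6 are about equally far along. Do C7-C6 and O8-C5 change together, or one after the other? Along the path O8-C5 and C7-C6 change together. Take each bond alone: C7-C6 has made half of its change by 55% of the stretch of the path in which the bonds change, and O8-C5 has made half of its change by 55% of that stretch.

Further along the path, look again at C7-C6 and O8-C5. 75% into the stretch of the path in which the bonds change, the electronic energy at B3LYP-D3(BJ)/def2-SVP in the gas phase stands at 0.2 kcal/mol above the complex of the two partners; C7-C6 is 1.84 Å long (bond order 0.75), O8-C5 is 1.65 Å long (0.81). The path goes on beyond the point at 75% of that stretch: the energy there is still 36.6 kcal/mol above the minimum at the product end of the path. The calculation finds a reaction energy that comes to -36.4 kcal/mol between the minima at the two ends of the path, in electronic energy at B3LYP-D3(BJ)/def2-SVP in the gas phase.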